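Which groups sit on the reacting atoms of `CC[C:6]#[N+:5][N-:8]C.C[C:3](CO)=[CH2:9]>>CC[C:6]1=[N:5][N:8](C)[CH2:9][C@@:3]1(C)CO`? An ethyl group sits on C6 and a methyl group on N8, while N5 between them carries no group. Across from them, C3 bears a methyl group and a hydroxymethyl group, and C9 is a bare methylene end.

What does the drawing make of these atoms? The step drawn here, read from left to right, is a 1,3-dipolar cycloaddition of a nitrile imine to an alkene. C6-C3 and N8-C9 are the new bonds, and C3-C9 drops to a single bond. C6-N5 is drawn triple on the left and double on the right. The ring of the product holds five atoms: C6, N5, N8, C9 and C3. In that ring C3 has four carbon neighbours.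

What should such a step cost, judged from the structures alone? The forecaster reasoned that the nitrile imine was an energy-rich dipole. It reasoned that two pi bonds would give way to two sigma bonds and a ring. The forecaster thought that pairing C6 with C3 should add a price to the barrier. The forecaster concluded that the barrier should be moderate and the reaction strongly downhill.

How high is the saddle point? Here the level is ωB97M-V/def2-TZVP//B3LYP-D3(BJ)/def2-SVP in the gas phase, energies are told in electronic energy and a barrier is measured from the separated molecules, save where something else is named. The calculation finds a 7.1 kcal/mol barrier above the separated molecules, in electronic energy at ωB97M-V/def2-TZVP//B3LYP-D3(BJ)/def2-SVP in the gas phase. The blind forecast of 14.0 kcal/mol for the barrier in electronic energy above the separated molecules at ωB97M-V/def2-TZVP//B3LYP-D3(BJ)/def2-SVP in the gas phase turned out 6.9 kcal/mol too high.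

Does the kind of energy alter that figure? Zero-point energy is the vibrational energy that a molecule keeps even at absolute zero. That term gives an 8.3 kcal/mol barrier above the separated molecules, in electronic energy with zero-point energy at ωB97M-V/def2-TZVP//B3LYP-D3(BJ)/def2-SVP in the gas phase. Enthalpy comes next, with a 7.8 kcal/mol barrier above the separated molecules, in enthalpy at ωB97M-V/def2-TZVP//B3LYP-D3(BJ)/def2-SVP in the gas phase.

And free energy? The harmonic treatment gives a 21.4 kcal/mol barrier above the separated molecules, in free energy (harmonic, 1 atm) at ωB97M-V/def2-TZVP//B3LYP-D3(BJ)/def2-SVP in the gas phase. Low modes after Grimme bring a 21.7 kcal/mol barrier above the separated molecules, in free energy (low modes after Grimme, 1 atm) at ωB97M-V/def2-TZVP//B3LYP-D3(BJ)/def2-SVP in the gas phase. On the other standard state, the harmonic treatment comes to a 19.5 kcal/mol barrier above the separated molecules, in free energy (harmonic, 1 M) at ωB97M-V/def2-TZVP//B3LYP-D3(BJ)/def2-SVP in the gas phase. The low-mode treatment on that same standard state has a 19.9 kcal/mol barrier above the separated molecules, in free energy (low modes after Grimme, 1 M) at ωB97M-V/def2-TZVP//B3LYP-D3(BJ)/def2-SVP in the gas phase.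

What happens to the barrier when only the method behind the energy changes? Keeping the structures of the saddle point and of the minima on both sides as B3LYP-D3(BJ)/def2-SVP gave them, the barrier in electronic energy above the separated molecules in the gas phase is 3.7 kcal/mol at B3LYP-D3(BJ)/def2-SVP, 8.6 kcal/mol at M06-2X/def2-TZVP, 8.7 kcal/mol at ωB97X-D/def2-TZVP and 7.1 kcal/mol at ωB97M-V/def2-TZVP. Going from B3LYP-D3(BJ)/def2-SVP to M06-2X/def2-TZVP//B3LYP-D3(BJ)/def2-SVP, in electronic energy in the gas phase, raises the barrier, counted from the separated molecules, by 4.9 kcal/mol. In the same way, going from B3LYP-D3(BJ)/def2-SVP to ωB97X-D/def2-TZVP//B3LYP-D3(BJ)/def2-SVP, in electronic energy in the gas phase, raises the barrier, counted from the separated molecules, by 5.0 kcal/mol.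

Where does the step lead? The step has a reaction energy that comes to -66.5 kcal/mol between the minima at the two ends of the path, in electronic energy at ωB97M-V/def2-TZVP//B3LYP-D3(BJ)/def2-SVP in the gas phase. It also shows a reaction energy that comes to -69.9 kcal/mol between the separate, relaxed molecules of the two sides, in electronic energy at ωB97M-V/def2-TZVP//B3LYP-D3(BJ)/def2-SVP in the gas phase. The geometry's own method has a reaction energy that comes to -60.1 kcal/mol between the minima at the two ends of the path, in electronic energy at B3LYP-D3(BJ)/def2-SVP in the gas phase. The blind forecast of -48.0 kcal/mol for the reaction energy in electronic energy between the separate, relaxed molecules of the two sides at ωB97M-V/def2-TZVP//B3LYP-D3(BJ)/def2-SVP in the gas phase turned out 21.9 kcal/mol too high.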